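Question: for the reaction `N/[N:1]=[CH:2]\N.C=[CH:3][NH:7]N>>C=[CH:3][N:1](N)[C@@H:2](N)[NH:7]N`, follow the changing bonds along the path and give the position of the transition state, the sequence of bond changes and the barrier.

The bonds change within a ring of four atoms, made up of N1, C2, N7 and C3. In `N/[N:1]=[CH:2]\N` the atoms N1 and C2 are joined by a double bond; N1 carries an amino group, and so does C2. In `C=[CH:3][NH:7]N` the atom N7 is bonded to the vinyl carbon C3, to a hydrogen and to a further amino group. The product `C=[CH:3][N:1](N)[C@@H:2](N)[NH:7]N` has N7 on C2 and the vinyl group on N1. Reading the two sides against each other, N7-C2 forms, C3-N1 forms and N7-C3 breaks, while C2-N1 drops to a single bond. The hydrazine nitrogen of one partner is thus handed to the carbon of the other, and the vinyl group moves across to N1.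

Three things are open. Where on the path does the transition state lie? Does the old link N7-C3 change along with the new link N7-C2, or one after the other? How high is the barrier?

Two conventions are needed to follow the path. For the bonds, bond orders are Wiberg bond orders in the IAO basis and charges are IAO charges. For the energies, the level is B3LYP-D3(BJ)/def2-SVP in the gas phase and the energies are given in electronic energy, unless something else is named; a barrier is counted from the complex of the two partners.

The place to start is the reactant end, with a look at the two gaps across the ring and at the vinyl-nitrogen link that is still in place: at 1% of the stretch of the path in which the bonds change the electronic energy at B3LYP-D3(BJ)/def2-SVP in the gas phase is 31.8 kcal/mol above the complex of the two partners, with N7-C2 at 2.22 Å (bond order 0.08), C3-N1 at 2.50 Å (0.03), N7-C3 at 1.39 Å (1.11).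

The saddle point is the next thing to locate. In the calculation, the transition state comes at 46% of the stretch of the path in which the bonds change. By the measure of bond progress, judged by how far the bond changes have come, the transition state is central.

Beyond the saddle point the thing to watch is the bond between N7 and C3, set against the two new links of the ring. On the product side, at 76% of the stretch of the path in which the bonds change the electronic energy at B3LYP-D3(BJ)/def2-SVP in the gas phase is 46.2 kcal/mol above the complex of the two partners, with N7-C2 at 1.49 Å (bond order 0.91), C3-N1 at 1.50 Å (0.94), N7-C3 at 1.94 Å (0.27).

The question of sequence can be put for the pair of bonds that share N7. Here the computed path shows that along the path N7-C2 changes before N7-C3.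

What remains is the height of the climb. At the top of the path stands a barrier in electronic energy above the complex of the two partners at B3LYP-D3(BJ)/def2-SVP in the gas phase that comes to 62.8 kcal/mol. A single-point energy on the same geometries yields a barrier in electronic energy above the complex of the two partners at ωB97M-V/def2-TZVP//B3LYP-D3(BJ)/def2-SVP in the gas phase that comes to 60.1 kcal/mol.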